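Look at the reactant, `[H]/N=[C:2]1\[C-:7](C)[C:1](C)(C)[N@H+:5]1C`, and read off what sits on the ring atoms. You have a ring of four atoms: C1, C7, C2 and N5. C1 carries two methyl groups. C7 carries one methyl group and a formal negative charge. C2 bears the exocyclic imine nitrogen. N5 carries a methyl group, a hydrogen and a formal positive charge. The two formal charges sit in one small ring.

Now put the product beside it: `[H]/N=[C:2](\[C:7](C)=[C:1](C)C)[NH:5]C`. What differs between the two drawings? N5-C1 breaks, and the ring is gone. C7-C1 rises to a double bond. C2 keeps its imine nitrogen and its bond to N5, and neither C7 nor N5 bears a formal charge in the product.

What would you guess from the drawings alone? A forecaster who saw only the structures reasoned that the opening of a small ring should help the cleavage. It reasoned that a protonated nitrogen should be an excellent leaving group. The forecaster argued that cancelling the two charges should be a strong driving force in the gas phase. It thought that the imine next to the carbanion might temper its reactivity, but it judged that this would not outweigh the rest. The forecaster therefore expected a small barrier. It also expected the breaking bond to be only moderately stretched at the saddle point, since it thought the step should release a good deal of energy.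

How long is the breaking bond at the saddle point? The calculation gives N5-C1 at 1.94 Å at the transition state. On that length: the forecast of 2.05 Å for N5-C1 is 0.11 Å longer than the calculated value and counts as a hit.

How far has the bonding changed there? A word on definitions: bond orders are Wiberg bond orders in the IAO basis and charges are IAO charges, at B3LYP-D3(BJ)/def2-SVP on the data set's geometries. The calculation gives a bond order of 0.51 for N5-C1 at the transition state, and N5-C1 has made 42% of its change in bond order. Around the rest of the ring you find a bond order of 1.19 for C7-C1, a bond order of 1.32 for C2-C7 and a bond order of 0.89 for N5-C2. Where does the charge sit on the two atoms that part? The calculation gives a charge of 0.20 e on C1 and a charge of -0.23 e on N5. On the place of the saddle point between the two sides: the transition state is central.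

Now you can ask about energies, and a convention is needed: what follows is electronic energy at B3LYP-D3/TZVP in the gas phase wherever nothing else is named, with each barrier counted from the reactant as the data set optimised it on its own. Bond orders and charges are ours, at B3LYP-D3(BJ)/def2-SVP on the geometries of the RGD1 data set; the energies are that set's own, at B3LYP-D3/TZVP; the set assigned the saddle point to this reaction with a trained classifier, and it reports no path followed from it at a DFT level. The data set lists this step in the opposite direction: the side told here as the reactant is the one that it lists as the product, and the barrier told here is counted from the data set's own energies of the saddle point and of that side.

How high is the climb? The calculation gives a barrier in electronic energy at B3LYP-D3/TZVP in the gas phase (above the reactant as the data set optimised it on its own) that comes to 11.7 kcal/mol. On the barrier: the blind forecast of 8.0 kcal/mol for the barrier in electronic energy at B3LYP-D3/TZVP in the gas phase (above the reactant as the data set optimised it on its own) lies 3.7 kcal/mol under the calculated value.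

How do the two sides compare? The calculation gives a -43.9 kcal/mol reaction energy in electronic energy at B3LYP-D3/TZVP in the gas phase (between the molecules of the two sides, each as the data set optimised it on its own). And the way back, closing the ring again? For that the calculation gives a 55.6 kcal/mol reverse barrier in electronic energy at B3LYP-D3/TZVP in the gas phase (above the product as the data set optimised it on its own).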